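`C/[CH:4]=[CH:9]/[CH:8]=[CH2:2].Fc1cc(F)cc(C[CH:1]=[O:7])c1`

C4-C1 and C2-O7 are the two bonds we have to make, and we mark them on `C/[CH:4]=[CH:9]/[CH:8]=[CH2:2].Fc1cc(F)cc(C[CH:1]=[O:7])c1>>C[C@@H:4]1[CH:9]=[CH:8][CH2:2][O:7][C@H:1]1Cc1cc(F)cc(F)c1`. C1-O7 drops to a single bond, C4-C9 drops to a single bond, C8-C2 drops to a single bond, and C9-C8 rises to a double bond, and a ring of six atoms closes.

Now the one change. The aldehyde `O=CCc1cc(F)cc(F)c1` stays as it is, and the diene is `[CH2:2]=[CH:8]/[CH:9]=[CH:4]/C` in the methyl member and `[CH2:4]=[CH:9][CH:8]=[CH2:2]` in the hydrogen member. The group that varies sits on C4, an atom that gains a bond, at one end of the diene. C2, at the other end, stays a methylene end in both members.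

What does a methyl group on C4 do to the barrier? And what does it do at the transition state, to the bond that C4 makes and to the bond at the other end of the diene?

Let us fix our terms. The setting, unless another is named: electronic energy, ωB97M-V/def2-TZVP//B3LYP-D3(BJ)/def2-SVP, the gas phase, with a barrier measured from the separated molecules. On the barrier, going from the hydrogen member to the methyl member raises the barrier in electronic energy above the separated molecules at ωB97M-V/def2-TZVP//B3LYP-D3(BJ)/def2-SVP in the gas phase by 1.3 kcal/mol, from 24.3 kcal/mol to 25.6 kcal/mol.

Next we look at each transition state. In both members the reacting atoms form a ring of six atoms, on the exo path. The bond orders are of Wiberg's kind, in the IAO basis, at B3LYP-D3(BJ)/def2-SVP. We begin with C4-C1, the bond at the carbon that carries the group: how far has it come in the methyl member, and in the hydrogen member? Then C2-O7: how far has it come in each? And how evenly do the two bonds change? The two members are about the same in the mean share of their change in bond order that the two forming bonds have made, the share of its change in bond order that C4-C1 has made, the share of its change in bond order that C2-O7 has made and the synchronicity, all at the transition state.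

Where along the path does each saddle point stand? The transition state is central in both members.

Now the end of the step. The methyl member closes to `C[C@@H:4]1[CH:9]=[CH:8][CH2:2][O:7][C@H:1]1Cc1cc(F)cc(F)c1`, with the methyl group still on C4, and the hydrogen member closes to `Fc1cc(F)cc(C[C@@H]2CC=CCO2)c1`. How do the two ends compare? The reaction energy in electronic energy between the separate, relaxed molecules of the two sides at ωB97M-V/def2-TZVP//B3LYP-D3(BJ)/def2-SVP in the gas phase for the methyl member, -27.9 kcal/mol, is higher than that for the hydrogen member, -29.2 kcal/mol.

Last, a further pair of barriers goes on the board. Here we have an 18.4 kcal/mol barrier in electronic energy above the separated molecules at B3LYP-D3(BJ)/def2-SVP in the gas phase for the hydrogen member. Beside it stands a 19.4 kcal/mol barrier in electronic energy above the separated molecules at B3LYP-D3(BJ)/def2-SVP in the gas phase for the methyl member.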